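I start with what is drawn. One molecule is `[CH:3]#[N+:8][NH-:5]`: three heavy atoms in a row, C3, N8, N5. C3 carries one hydrogen and is drawn with a triple bond to N8. N8 bears the formal positive charge. N5 bears the formal negative charge and one hydrogen.

The other molecule is `CC(=O)O[CH:7]=[CH2:1]`. C7 and C1 share a double bond. C7 holds the oxygen of the acetate group. C1 is a plain methylene end.

Now the product, `CC(=O)O[C@@H:7]1[CH:3]=[N:8][NH:5][CH2:1]1`. C3-C7 forms. N5-C1 forms. That makes two new bonds. C3, N8, N5, C1 and C7 are then linked in a circle, so a ring closes. The acetate group ends up next to C3. C7-C1 drops to a single bond. C3-N8 goes from triple to double as drawn.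

The reacting atoms at the saddle point form a ring of five atoms.

So there is one saddle point. How high does it lie? And high above what? I need a convention before I write any energy. Here it is: the level is ωB97M-V/def2-TZVP//B3LYP-D3(BJ)/def2-SVP in the gas phase and the energies are given in electronic energy, unless something else is named; a barrier is counted from the separated molecules.

With that fixed, I get a barrier of 10.2 kcal/mol in electronic energy above the separated molecules at ωB97M-V/def2-TZVP//B3LYP-D3(BJ)/def2-SVP in the gas phase.

From where else can I count? I move the starting point and find a barrier of 13.0 kcal/mol in electronic energy above the complex of the two partners at ωB97M-V/def2-TZVP//B3LYP-D3(BJ)/def2-SVP in the gas phase.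

How far apart are the two zeros at the level of the geometry itself? There, counted from the complex of the two partners the barrier in electronic energy at B3LYP-D3(BJ)/def2-SVP in the gas phase is 5.3 kcal/mol higher than counted from the separated molecules. The depth of the complex is no sharp number here: in a double-zeta basis close partners borrow each other's basis functions, and that lowers both the complex and the transition state by a few kcal/mol against the separated molecules.

Next I keep the geometries and swap the level. What does each one give? Side by side, on the geometries optimised at B3LYP-D3(BJ)/def2-SVP, the saddle point's and those of the minima on both sides, the barrier in electronic energy above the separated molecules in the gas phase comes to 6.7 kcal/mol at B3LYP-D3(BJ)/def2-SVP, 12.2 kcal/mol at B3LYP/6-31G(d), 10.4 kcal/mol at ωB97X-D/6-311+G(d,p), 9.5 kcal/mol at ωB97X-D/def2-SVP and 10.2 kcal/mol at ωB97M-V/def2-TZVP.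

I take the shifts against the geometry's own level one at a time. To begin, in electronic energy in the gas phase, the change from B3LYP-D3(BJ)/def2-SVP to B3LYP/6-31G(d)//B3LYP-D3(BJ)/def2-SVP raises the barrier, counted from the separated molecules, by 5.5 kcal/mol. Then, in electronic energy in the gas phase, the change from B3LYP-D3(BJ)/def2-SVP to ωB97X-D/6-311+G(d,p)//B3LYP-D3(BJ)/def2-SVP raises the barrier, counted from the separated molecules, by 3.8 kcal/mol. And in electronic energy in the gas phase, the change from B3LYP-D3(BJ)/def2-SVP to ωB97X-D/def2-SVP//B3LYP-D3(BJ)/def2-SVP raises the barrier, counted from the separated molecules, by 2.8 kcal/mol.

The medium comes at the end. What does a continuum around the molecules do to the same barrier? For acetonitrile, going from the gas phase to a conductor-like polarizable continuum model of acetonitrile at B3LYP-D3(BJ)/def2-SVP, in electronic energy, raises the barrier, counted from the separated molecules, by 3.3 kcal/mol. With the other model, going from the gas phase to the SMD (solvation model based on density) continuum model of acetonitrile at B3LYP-D3(BJ)/def2-SVP, in electronic energy, raises the barrier, counted from the separated molecules, by 2.0 kcal/mol. For toluene, going from the gas phase to a conductor-like polarizable continuum model of toluene at B3LYP-D3(BJ)/def2-SVP, in electronic energy, raises the barrier, counted from the separated molecules, by 1.9 kcal/mol. Finally, going from the gas phase to the SMD (solvation model based on density) continuum model of toluene at B3LYP-D3(BJ)/def2-SVP, in electronic energy, moves the barrier, counted from the separated molecules, by 0.5 kcal/mol, which counts as about the same.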